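`CC(C)(C)O[C@@H:2](C)[C:9](=O)[N:1]=[N+:8]=[N-:3]>>CC(C)(C)O[C@@H:2](C)[N:1]=[C:9]=O.[N:8]#[N:3]`

`COC[C@H:2](C)[C:9](=O)[N:1]=[N+:8]=[N-:3]>>COC[C@H:2](C)[N:1]=[C:9]=O.[N:8]#[N:3]`

Taken from left to right as drawn, the one reaction is a Curtius rearrangement and so is the other.

The single change between the two structures is the group on C2: the tert-butoxy member carries a tert-butoxy group there, the methoxymethyl member a methoxymethyl group. In each member the left-hand side is one molecule, an acyl azide, in which C9 bears the carbonyl oxygen, C2 and the nitrogen chain N1, N8, N3. The right-hand side is two molecules, an isocyanate and dinitrogen. The same bonds change in both reactions. The new bond C2-N1 forms, while C2-C9 and N1-N8 are gone from the right-hand side. C9-N1, drawn single on the left-hand side, rises to a double bond, and N8-N3 rises from a double bond to a triple bond. On the right-hand side N1 stands between C2 and C9, and N8 and N3 make up the dinitrogen molecule. The changed group stands directly on C2, an atom whose bonds change, on both sides of each reaction. In the tert-butoxy member the group's oxygen atom is bonded to C2. In the methoxymethyl member a methylene carbon is bonded to C2, and the oxygen atom is bonded to that methylene carbon.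

The structures of reactants and products were optimised once, in the gas phase, and both media use them; both reaction energies are defined alike: the difference between the separate, relaxed molecules of the two sides, with the left-hand side subtracted; a difference of 1.0 kcal/mol or less is too close to call; above that, the lower reaction energy is the more negative or less positive one; only the medium changes; the reaction energies stay electronic and at B3LYP-D3(BJ)/def2-SVP.

The tert-butoxy member's reaction energy in the gas phase amounts to -49.5 kcal/mol, the methoxymethyl member's to -46.1 kcal/mol, so that the tert-butoxy member lies 3.4 kcal/mol lower.

In a conductor-like polarizable continuum model of toluene the tert-butoxy member shows a reaction energy of -48.8 kcal/mol, the methoxymethyl member one of -46.0 kcal/mol: a difference of 2.8 kcal/mol, and the tert-butoxy member lies lower.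

The difference, the methoxymethyl member's reaction energy less the tert-butoxy member's, is what a formal exchange would cost or give: the methoxymethyl member's reaction forwards together with the tert-butoxy member's backwards.

The step from the gas phase to the conductor-like model of toluene changes the reaction energy of the tert-butoxy member by +0.7 kcal/mol and that of the methoxymethyl member by +0.1 kcal/mol; that takes the difference from +3.4 kcal/mol to +2.8 kcal/mol: a change of 0.6 kcal/mol.

From 203 reactions of this class 297 pairs were formed and counted: the median shift of a reaction energy is 0.3 kcal/mol in size, the median change of a difference 0.2 kcal/mol; eight in ten differences change by 0.5 kcal/mol or less; ranking is possible in the gas phase for 148 pairs: in the conductor-like model of toluene the ranking comes out the same in 139, opposite in none, too close to call in 9; that count includes this pair.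

If the pair is a new one of this class, the difference in the gas phase serves as the estimate in the conductor-like model of toluene, to within 0.5 kcal/mol eight times out of ten; the ranking is kept in 139 of 148 ranked pairs; single reaction energies are shifted more, but less than twice as much: 0.3 kcal/mol against 0.2 kcal/mol in the median; whether the continuum model is right in itself, these counts do not say.

This pair's own difference changes by 0.6 kcal/mol between the two settings, outside the rule's 0.5 kcal/mol; the tert-butoxy member stays the lower member, in the gas phase and in the conductor-like model of toluene.

How often such an estimate holds was counted on some computed cases of the class; for further cases it may hold less often.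

On the same geometries the more reliable ωB97M-V/def2-TZVP gives gas-phase reaction energies of -59.0 kcal/mol for the tert-butoxy member and -55.1 kcal/mol for the methoxymethyl member.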